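Take a look at this reaction with me: `C[CH:9]([CH:4]=O)[CH3:8]>>C[CH:9]=[CH2:8].O=[CH2:4]`. What sits around the reacting atoms? C4 is the carbon of the aldehyde group, with its oxygen, and it hangs on C9. C9 also carries a methyl group that stays out of the change, and a second methyl group, C8, which holds H8. What has to happen to reach the right-hand side? C8-H8 breaks and C4-H8 forms, so H8 travels from one carbon to the other. C9-C4 breaks as well, and C8-C9 rises to a double bond. At the saddle point, C4, C9, C8 and H8 form a ring of four atoms.

The saddle point and the minima on both sides were optimised at B3LYP-D3(BJ)/def2-SVP, and every other level you meet today is a single point on those geometries. So you have two questions. How high is the barrier at each level? And how far does each level stand from the geometry's own?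

One convention comes along with every number: barriers are counted from the minimum at the reactant end of the path; unless something else is named they are given in electronic energy, in the gas phase, at B3LYP-D3(BJ)/def2-SVP. The optimisation itself yields a barrier of 79.5 kcal/mol in electronic energy above the minimum at the reactant end of the path at B3LYP-D3(BJ)/def2-SVP in the gas phase. What happens with the dispersion term left out? That single point gives a barrier of 79.4 kcal/mol in electronic energy above the minimum at the reactant end of the path at B3LYP/def2-SVP//B3LYP-D3(BJ)/def2-SVP in the gas phase. Now turn to M06-2X/def2-TZVP. Its single point delivers a barrier of 79.7 kcal/mol in electronic energy above the minimum at the reactant end of the path at M06-2X/def2-TZVP//B3LYP-D3(BJ)/def2-SVP in the gas phase. Then take ωB97M-V/def2-TZVP. Here you read a barrier of 80.9 kcal/mol in electronic energy above the minimum at the reactant end of the path at ωB97M-V/def2-TZVP//B3LYP-D3(BJ)/def2-SVP in the gas phase.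

What about the two ends of the path? Keep the same order of levels. You start with a reaction energy of 31.2 kcal/mol in electronic energy between the minima at the two ends of the path at B3LYP-D3(BJ)/def2-SVP in the gas phase. Next stands a reaction energy of 30.5 kcal/mol in electronic energy between the minima at the two ends of the path at B3LYP/def2-SVP//B3LYP-D3(BJ)/def2-SVP in the gas phase. Then comes a reaction energy of 30.7 kcal/mol in electronic energy between the minima at the two ends of the path at M06-2X/def2-TZVP//B3LYP-D3(BJ)/def2-SVP in the gas phase. You close with a reaction energy of 31.2 kcal/mol in electronic energy between the minima at the two ends of the path at ωB97M-V/def2-TZVP//B3LYP-D3(BJ)/def2-SVP in the gas phase.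

Now set the barriers beside the geometry's own level, one at a time. What does the dispersion term do? At B3LYP-D3(BJ)/def2-SVP, in electronic energy, the D3(BJ) dispersion term moves the barrier, counted from the minimum at the reactant end of the path, by 0.0 kcal/mol, which counts as about the same. What of M06-2X/def2-TZVP? Set against B3LYP-D3(BJ)/def2-SVP, M06-2X/def2-TZVP//B3LYP-D3(BJ)/def2-SVP moves the barrier, counted from the minimum at the reactant end of the path, by 0.2 kcal/mol, which counts as about the same, both in electronic energy in the gas phase. And ωB97M-V/def2-TZVP? Set against B3LYP-D3(BJ)/def2-SVP, ωB97M-V/def2-TZVP//B3LYP-D3(BJ)/def2-SVP raises the barrier, counted from the minimum at the reactant end of the path, by 1.5 kcal/mol, both in electronic energy in the gas phase.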